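`O=c1o[cH:4][cH:1][cH:7][cH:5]1.C[C:2](C=O)=[CH2:3]`

What has to happen to these two molecules, and how far and which way is the reaction energy of this step corrected?

Start with the bonds C5-C3 and C4-C2, which have to be made in `O=c1o[cH:4][cH:1][cH:7][cH:5]1.C[C:2](C=O)=[CH2:3]>>C[C@@:2]1(C=O)[C@H:4]2OC(=O)[C@H:5]([CH:7]=[CH:1]2)[CH2:3]1`. As drawn, from left to right, this step is a Diels-Alder reaction of a 2-pyrone with an alkene.

On the left stands `O=c1[cH:5][cH:7][cH:1][cH:4]o1`, a six-membered ring of five carbons and one oxygen. The ring oxygen is bonded to C4, the ring's carbonyl carbon is bonded to C5, and C1 and C7 lie between C4 and C5 on the other side of the ring. Beside it stands `[CH2:3]=[C:2](C)C=O`, an open-chain aldehyde with a carbon-carbon double bond between C2 and C3. C2 bears a methyl group and the aldehyde group, and C3 is a methylene end.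

Both new bonds run between the two molecules. No bond of the drawing breaks outright, but three double bonds give way: C1-C4 drops to a single bond, C5-C7 drops to a single bond and C3-C2 drops to a single bond. C7-C1 rises to a double bond. On the right stands `C[C@:2]1(C=O)[CH2:3][C@H:5]2[CH:7]=[CH:1][C@@H:4]1OC2=O`, one molecule with a bicyclic skeleton: C4 and C5 are its bridgeheads, linked by three bridges of two atoms each, namely the ring oxygen with the carbonyl carbon, C1 with C7, and C2 with C3. The drawing fixes the configuration at C2, C4 and C5.

Energies, geometries and harmonic frequencies alike come from B3LYP-D3(BJ)/def2-SVP, gas phase; the class is one in which two molecules become one; each reaction energy is the difference between the separate, relaxed molecules of the two sides: what the product side has, less what the reactant side has. In electronic energy the reaction energy is -20.4 kcal/mol, with zero-point energy -16.1 kcal/mol: this step's correction comes to +4.3 kcal/mol. Zero-point energy is what vibrations hold even at absolute zero; where two molecules join, part of their translation and rotation turns into new vibrations, which add to the product side's zero-point energy. For the 22,029 computed steps of whatever class in which two molecules become one, the largest with 28 non-hydrogen atoms, the corrections centre on a median of +4.5 kcal/mol, with four in five between +3.4 kcal/mol and +5.6 kcal/mol; a step of an unknown class can go by this: add 4.5 kcal/mol to its electronic reaction energy, give or take 1.1 kcal/mol. That count is mostly of cycloadditions, though, and a whole class of any kind can lie outside its margin. In this class by itself 317 steps are counted: a median correction of +4.5 kcal/mol, with four in five from +4.1 kcal/mol to +4.9 kcal/mol; this step's own correction lies inside that range. On a further step of the class the estimate of the reaction energy with zero-point energy is its electronic reaction energy plus 4.5 kcal/mol, give or take 0.4 kcal/mol, as far as that range reaches from the median; what the margin covers is the correction's spread, not the error of a reaction energy. For this step the coarser estimate is -15.9 kcal/mol, the computed value -16.1 kcal/mol: 0.2 kcal/mol away, inside the coarser rule's margin of 1.1 kcal/mol. With the class known, -20.4 kcal/mol plus 4.5 kcal/mol comes to -15.9 kcal/mol, which leaves 0.2 kcal/mol to the computed -16.1 kcal/mol, inside the class's margin of 0.4 kcal/mol; of the two rules neither lands nearer.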